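Groups on the reacting atoms, straight from the drawing: `C/[N+:8]([CH2-:4])=[CH:6]/C#N.CN(C)C(=O)[CH:9]=[CH2:1]>>CN(C)C(=O)[C@H:9]1[C@H:6](C#N)[N:8](C)[CH2:4][CH2:1]1`. The step drawn here, read from left to right, is a 1,3-dipolar cycloaddition of an azomethine ylide to an alkene.

The ylide carries a formal plus charge on N8 and a formal minus charge on C4. C4 is a methylene end bonded to N8, with two hydrogens and no other substituent. N8 bears a methyl group and is double-bonded to C6. C6 has one hydrogen and the cyano group. The two carbon ends of the ylide are therefore different: one is an unsubstituted methylene, the other has a cyano group directly on it. The alkene has two reacting carbons. C9 holds one hydrogen and the dimethylamide group, attached through its carbonyl carbon. C1 is the terminal methylene, with two hydrogens. The amide nitrogen carries two methyl groups, and the amide and the cyano group are drawn unchanged on both sides of the arrow.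

Two bonds form, both between the two molecules. C6-C9 forms and joins the carbon with the cyano group to the carbon with the amide group. C4-C1 forms and joins the two methylene ends. C9-C1 and N8-C6 drop to single bonds in the same step. The transition state has the endo shape, with the amide carbonyl group s-cis to the reacting C9-C1 double bond.

The product has a new five-membered ring of one nitrogen and four carbons, and the formal charges are gone. N8 is now a neutral ring nitrogen that keeps its methyl group, and C6 and C9 are stereocentres as drawn.

On geometries from B3LYP-D3(BJ)/def2-SVP throughout: electronic energies in the gas phase, with barriers from the complex of the two partners. The barriers here count from the complex to which the two molecules first bind: at M06-2X/def2-TZVP it lies 11.8 kcal/mol below them, and from them the barrier would read -6.3 kcal/mol, a negative number. From M06-2X/def2-TZVP to ωB97M-V/def2-TZVP this step's barrier goes from 5.5 kcal/mol to 5.3 kcal/mol: by -0.2 kcal/mol. Over 308 steps of the class, computed alike, that change has a median of -0.3 kcal/mol; its middle eight tenths run from -0.6 kcal/mol to +0.2 kcal/mol: this step lies inside that span. The class's median move, -0.3 kcal/mol, is small: what counts on a next step of this class computed alike is the allowance: the barrier at M06-2X/def2-TZVP with the median added came within 0.5 kcal/mol of the barrier at ωB97M-V/def2-TZVP in eight of ten or more of these steps. For this step too the sum came within the allowance: 5.2 kcal/mol, 0.1 kcal/mol from its barrier at ωB97M-V/def2-TZVP; taken as it is, the barrier at M06-2X/def2-TZVP misses that at ωB97M-V/def2-TZVP by 0.2 kcal/mol; this step is one of the 308 steps counted.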